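We have a sulfur carrying a methyl group and a benzyl group, and a methylene carbon carrying a bromine and a cyano group, drawn here as `C[S:7]Cc1ccccc1Cl.N#C[CH2:5][Br:4]>>C[S@+:7](Cc1ccccc1Cl)[CH2:5]C#N.[Br-:4]`. The ring of the benzyl group bears a chlorine on the carbon next to the one that holds the benzylic methylene.

The step drawn here, read from left to right, is a bimolecular alkylation of a sulfide by an alkyl halide to a sulfonium salt.

On the right of the arrow, S7 carries three carbon groups and a formal positive charge, and Br4 stands alone as the anion. The methyl group and the benzyl group stay on S7, and the cyano group stays on C5. So two bonds are in play: the S7-C5 bond forms and the C5-Br4 bond breaks.

What should we look for from these structures alone? The forecaster reasoned that the sulfur would attack C5 and push out bromide. It reasoned that a primary carbon with a good leaving group should suit the displacement. It thought the cyano group on C5 would speed attack by a soft sulfur. The forecaster expected the ring chlorine to lower the electron density on sulfur slightly. The forecaster pictured the sulfur as a good nucleophile all the same. The forecaster argued that charge is created along the path and that a polar medium should stabilise it. It guessed a value for the barrier above the complex on these lines. The forecaster assumed that the two bond changes would be strongly coupled. It expected a single transition state with no intermediate, and so one stage along the path. The forecaster reasoned that the charge to be stabilised should put the departure of bromine slightly ahead of the bonding to sulfur. The forecaster judged that the transition state would be central.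

For the whole walk along the path, energies are given in electronic energy at B3LYP-D3(BJ)/ma-def2-SVP (with p functions on hydrogen) in a conductor-like polarizable continuum model of acetonitrile, unless something else is named, and a barrier is counted from the complex of the two partners; the geometries were optimised in that medium too. By bond order is meant the Wiberg bond order in the IAO basis.

We walk the path with our eyes on S7-C5 and C5-Br4: 25% into the stretch of the path in which the bonds change, the electronic energy at B3LYP-D3(BJ)/ma-def2-SVP (with p functions on hydrogen) in a conductor-like polarizable continuum model of acetonitrile stands at 9.7 kcal/mol above the complex of the two partners; S7-C5 is 2.71 Å long (bond order 0.16), C5-Br4 is 2.27 Å long (0.71).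

Where does the transition state lie? The transition state lies at 49% of the stretch of the path in which the bonds change. Turning to the saddle point itself, the blind forecast that the transition state would be central holds: the two forming and breaking bonds have made 49% of their change in bond order at the transition state, on average: by that measure (under 40% early, over 60% late) it is central; where it lies on the way, in per cent of the stretch, is another measure.

How high is the climb to that point? The calculation gives a 22.2 kcal/mol barrier in electronic energy above the complex of the two partners at ωB97M-V/def2-TZVP//B3LYP-D3(BJ)/ma-def2-SVP (with p functions on hydrogen) in a conductor-like polarizable continuum model of acetonitrile. Beside it stands a 13.9 kcal/mol barrier in electronic energy above the complex of the two partners at B3LYP-D3(BJ)/ma-def2-SVP (with p functions on hydrogen) in a conductor-like polarizable continuum model of acetonitrile. The blind forecast of 17.0 kcal/mol for the barrier in electronic energy above the complex of the two partners at B3LYP-D3(BJ)/ma-def2-SVP (with p functions on hydrogen) in a conductor-like polarizable continuum model of acetonitrile came out 3.1 kcal/mol too high.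

On the profile as a whole, the blind forecast that the path would run in one stage holds: the path runs in one stage. The forecast that C5-Br4 would change before S7-C5 along the path has the numbers leaning for it: the bond orders put C5-Br4 ahead, though not by enough on every measure for a firm call.

We stay with C5 and its bonds to S7 and Br4: 97% into the stretch of the path in which the bonds change, the electronic energy at B3LYP-D3(BJ)/ma-def2-SVP (with p functions on hydrogen) in a conductor-like polarizable continuum model of acetonitrile stands at 1.0 kcal/mol above the complex of the two partners; S7-C5 is 1.96 Å long (bond order 0.86), C5-Br4 is 2.97 Å long (0.06). At 97% of that stretch the path is not yet at its end: the energy there lies 7.6 kcal/mol above the minimum at the product end of the path. Then comes a reaction energy in electronic energy between the minima at the two ends of the path at B3LYP-D3(BJ)/ma-def2-SVP (with p functions on hydrogen) in a conductor-like polarizable continuum model of acetonitrile that comes to -6.6 kcal/mol.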